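`COC(=O)[N-:4]/[N+:5](C)=[N:6]/C.c1csc([C:9]#[CH:7])c1`

Bonds to make and break, named by the labels N4, N5, N6, C7 and C9 in `COC(=O)[N-:4]/[N+:5](C)=[N:6]/C.c1csc([C:9]#[CH:7])c1>>COC(=O)[N:4]1[N:5](C)[N:6](C)[C:9](c2cccs2)=[CH:7]1`. As drawn, from left to right, this step is a 1,3-dipolar cycloaddition of an azimine to an alkyne.

The azimine `C/[N:6]=[N+:5](\C)[N-:4]C(=O)OC` is an open chain of three nitrogens, N4, N5 and N6. N4 carries the formal minus charge and the ester group, a methoxycarbonyl. N5, in the middle, carries the formal plus charge and a methyl group, and N6 carries the other methyl group. N5 and N6 are joined by a double bond, N4 and N5 by a single bond. The alkyne `[CH:7]#[C:9]c1cccs1` is a terminal one: C7 bears a hydrogen, C9 bears a thiophene ring through the ring carbon next to sulfur, and C9-C7 is a triple bond.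

N6-C9 forms and N4-C7 forms, so the two ends of the nitrogen chain each take one alkyne carbon. N5 gets no new partner. N6-N5 drops to a single bond, and C9-C7 goes from triple to double as drawn. N5-N4 is drawn single on both sides. No bond breaks as drawn. At the saddle point the reacting atoms form a ring of five atoms.

New in the product `COC(=O)[N:4]1[CH:7]=[C:9](c2cccs2)[N:6](C)[N:5]1C` is a neutral five-membered ring closed through N6-C9 and N4-C7, with C9-C7 as its one carbon-carbon double bond. The two formal charges are gone. N4 bears the ester group, N5 and N6 a methyl group each, C9 the thiophene ring and C7 its hydrogen.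

Counted from the separated molecules: electronic energies, gas phase, geometries from B3LYP-D3(BJ)/def2-SVP throughout. 14.3 kcal/mol at B3LYP/def2-SVP, 4.3 kcal/mol at B3LYP-D3(BJ)/def2-SVP: this step's barrier moves by -10.0 kcal/mol between the two. Among the 255 steps of its class computed alike the median move is -8.8 kcal/mol; between -10.2 kcal/mol and -7.4 kcal/mol lie eight of ten: this step lies inside that span. Add the class's median to a barrier at B3LYP/def2-SVP: in eight of ten or more of these steps the sum lay within 1.4 kcal/mol of the barrier at B3LYP-D3(BJ)/def2-SVP; on a next step of the class allow for as much. On this step itself 14.3 kcal/mol with the median added gives 5.5 kcal/mol, 1.2 kcal/mol from the 4.3 kcal/mol at B3LYP-D3(BJ)/def2-SVP: within that allowance.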